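Read as drawn, the nitrone `C[C:1]1=[N+:5]([O-:3])CCC1` has a methyl group on C1 and holds C1 and N5 in a five-membered ring, with the formal positive charge on N5 and the formal negative charge on O3. Its partner in the formyl member, `C[C:7](C=O)=[CH2:2]`, has an unsubstituted methylene end at C2, while C7 carries a methyl group and the formyl group. The partner in the acetyl member, `CC(=O)[C:7](C)=[CH2:2]`, has an acetyl group on C7 in place of the formyl group, and nothing else differs. The reaction as drawn, `C[C:1]1=[N+:5]([O-:3])CCC1.C[C:7](C=O)=[CH2:2]>>C[C@:1]12CCC[N:5]1[O:3][C@:7](C)(C=O)[CH2:2]2`, forms two bonds, C1-C2 and O3-C7. The varied group therefore stands directly on an atom that gains a bond.

The forecaster expected two effects to act in the same direction. The forecaster reasoned that an aldehyde would be the stronger acceptor, because the extra methyl of the ketone would donate electron density and raise the empty orbital of the alkene. It also expected a methyl on the carbonyl to push against the nitrone ring and the methyl on C1 as C7 became quaternary, while a hydrogen there would cost almost nothing. The forecaster concluded that the formyl member would have the lower barrier, and it guessed a size for the gap.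

Unless the sentence names something else, read every energy as electronic energy at ωB97M-V/def2-TZVP on geometries from B3LYP-D3(BJ)/def2-SVP in the gas phase and every barrier as measured from the separated molecules. The members are compared by their exo transition states, and the endo ones are left out. As to the ordering of the two members, the blind forecast that the formyl member would have the lower barrier does not hold: the barrier in electronic energy above the separated molecules at ωB97M-V/def2-TZVP//B3LYP-D3(BJ)/def2-SVP in the gas phase for the formyl member, 14.0 kcal/mol, is higher than that for the acetyl member, 12.0 kcal/mol. The blind forecast of 1.5 kcal/mol for the gap by which the formyl member would lie below the other, both barriers taken in electronic energy above the separated molecules at ωB97M-V/def2-TZVP//B3LYP-D3(BJ)/def2-SVP in the gas phase, came out 3.5 kcal/mol too large. Taken from the formyl member to the acetyl member, the barrier in electronic energy above the separated molecules at ωB97M-V/def2-TZVP//B3LYP-D3(BJ)/def2-SVP in the gas phase of the acetyl member lies 2.0 kcal/mol below that of the formyl member.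

The transition states come next, and bond orders are Wiberg bond orders in the IAO basis, at B3LYP-D3(BJ)/def2-SVP. The varied group stands on C7, at one end of the forming bond to O3. For that bond, O3-C7 at the transition state of the acetyl member, 2.22 Å, is shorter than that bond at the transition state of the formyl member, 2.27 Å. The whole reacting pair of bonds has 2.00 Å for C1-C2 and 2.27 Å for O3-C7 at the transition state of the formyl member, and the acetyl member shows 2.02 Å for C1-C2 and 2.22 Å for O3-C7 at the transition state of the acetyl member. The two members are about the same in the C1-C2 distance, the mean share of their change in bond order that the two forming bonds have made and the synchronicity, all at the transition state. Within each member the two bonds can also be set against each other: at the transition state of the formyl member, C1-C2 is further along than O3-C7, and at the transition state of the acetyl member, C1-C2 is further along than O3-C7. Along the path, the transition state is central in both members.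

The step ends at the bicyclic products `C[C@:1]12CCC[N:5]1[O:3][C@:7](C)(C=O)[CH2:2]2` and `CC(=O)[C@@:7]1(C)[CH2:2][C@:1]2(C)CCC[N:5]2[O:3]1`, whose new ring holds N5, O3, C7, C2 and C1. For these two end points, the reaction energy in electronic energy between the separate, relaxed molecules of the two sides at ωB97M-V/def2-TZVP//B3LYP-D3(BJ)/def2-SVP in the gas phase for the formyl member, -26.5 kcal/mol, is higher than that for the acetyl member, -32.9 kcal/mol. For the method that supplied the geometries, the barrier in electronic energy above the separated molecules at B3LYP-D3(BJ)/def2-SVP in the gas phase for the acetyl member, 5.5 kcal/mol, is lower than that for the formyl member, 7.0 kcal/mol.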